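Which bonds change, between which labelled atoms, in the step below, and what barrier does the calculation find for it?

The reactant `Cl[C@H:2]1[CH2:5][C@H:9]2[CH:6]=[CH:4][C@@H:1]1[CH:7]=[CH:3]2` carries one substituent, a chlorine atom on C2, and C2 also bears one hydrogen. C2 is bonded to the ring-junction carbon C1 and to C5, a methylene carbon, and C5 is bonded to the other junction carbon, C9. C1 and C9 each bear one hydrogen. Three two-carbon bridges join C1 to C9: the saturated bridge of C2 and C5, the bridge with the double bond C6-C4, and the bridge with the double bond C7-C3. Any two of these bridges make up a six-membered ring. The products as drawn are `Cl[CH:2]=[CH2:5]` and `[cH:9]1[cH:6][cH:4][cH:1][cH:7][cH:3]1`.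

The step drawn here, read from left to right, is a retro-Diels-Alder loss of an alkene from a bicyclooctadiene to an arene.

Two bonds break, C9-C5 and C1-C2, and these are the two bonds that tie the saturated bridge to the junction carbons. C2 and C5 leave as one two-carbon unit, and C2-C5 rises to a double bond. That unit is chloroethene: C2 bears the chlorine and one hydrogen, C5 two hydrogens. The bonds C9-C6, C9-C3, C4-C1 and C1-C7, single as drawn in the reactant, gain double-bond character. C6-C4 and C7-C3, double as drawn in the reactant, are ring bonds of the product benzene, the newly aromatic six-membered ring of C9, C6, C4, C1, C7 and C3, with one hydrogen on each carbon. This ring bears no substituent.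

Barriers from the reactant at its lowest located minimum, in electronic energy, in the gas phase, on geometries optimised at B3LYP-D3(BJ)/def2-SVP.

At B3LYP/def2-SVP this step's barrier is 31.6 kcal/mol, at B3LYP-D3(BJ)/def2-SVP 30.7 kcal/mol: a move by -0.9 kcal/mol.

Of its class 78 steps are computed alike: for them that move has a median of -1.0 kcal/mol, and eight of ten lie between -1.5 kcal/mol and -0.8 kcal/mol: this step lies inside that span.

A next step of this class computed alike: its barrier at B3LYP/def2-SVP plus the class's median, give or take 0.5 kcal/mol, is what to expect at B3LYP-D3(BJ)/def2-SVP: it held in eight of ten or more of these steps.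

On this step itself 31.6 kcal/mol with the median added gives 30.6 kcal/mol, 0.1 kcal/mol from the 30.7 kcal/mol at B3LYP-D3(BJ)/def2-SVP: within that allowance.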